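What can be read off before anything is computed? Both ylides, `C=C/[CH:5]=[N+:7](\[CH2-:4])C` and `[CH2-:4]/[N+:7](C)=[CH:5]\[C:1](C)=O`, carry a methyl group on N7 and an unsubstituted methylene end at C4. Both meet the same alkene, `[CH2:8]=[CH:2]C(F)(F)F`, whose C2 bears the trifluoromethyl group and whose C8 is a bare methylene end. C5-C2 and C4-C8 form, and the products are drawn with a ring of five atoms, `C=C[C@H:5]1[C@H:2](C(F)(F)F)[CH2:8][CH2:4][N:7]1C` and `C[C:1](=O)[C@@H:5]1[C@@H:2](C(F)(F)F)[CH2:8][CH2:4][N:7]1C`. The one change sits on C5, an atom that gains a bond: it bears a vinyl group in one member and an acetyl group in the other.

What should that change do to the barrier? The forecaster reasoned that the acetyl group would pull charge out of the ylide and lower its highest occupied orbital. The forecaster expected this to make the ylide less nucleophilic and to stabilise it at rest, and it reasoned that both effects would raise the barrier toward an acceptor alkene. The vinyl group was thought to extend the pi system and raise that orbital, which should leave C5 electron-rich. The forecaster judged that the vinyl group would stabilise the ylide by delocalization to a lesser degree. The forecaster concluded that the vinyl member would have the lower barrier, and it guessed a size for the gap.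

Unless something else is named, an energy here is an electronic energy at ωB97M-V/def2-TZVP on geometries from B3LYP-D3(BJ)/def2-SVP in the gas phase, and a barrier is counted from the separated molecules. The blind forecast that the vinyl member would have the lower barrier holds: the barrier in electronic energy above the separated molecules at ωB97M-V/def2-TZVP//B3LYP-D3(BJ)/def2-SVP in the gas phase for the vinyl member, -4.1 kcal/mol, is lower than that for the acetyl member, -0.2 kcal/mol. Set side by side, the barrier in electronic energy above the separated molecules at ωB97M-V/def2-TZVP//B3LYP-D3(BJ)/def2-SVP in the gas phase of the vinyl member lies 3.9 kcal/mol below that of the acetyl member. The blind forecast of 2.5 kcal/mol for the gap by which the vinyl member would lie below the other, both barriers taken in electronic energy above the separated molecules at ωB97M-V/def2-TZVP//B3LYP-D3(BJ)/def2-SVP in the gas phase, came out 1.4 kcal/mol too small, which counts as a hit.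

What has to be known about the two transition states? The group sits on C5. The bond to ask about is then C5-C2. C5-C2 at the transition state of the acetyl member, 2.55 Å, is shorter than that bond at the transition state of the vinyl member, 2.63 Å. And the other new bond, at the methylene end of the ylide? C4-C8 at the transition state of the vinyl member, 2.35 Å, is longer than that bond at the transition state of the acetyl member, 2.26 Å. How do the two distances stand within one transition state? C5-C2 at the transition state of the acetyl member, 2.55 Å, is longer than C4-C8, 2.26 Å, and C4-C8 at the transition state of the vinyl member, 2.35 Å, is shorter than C5-C2, 2.63 Å.

Distances are one measure, and bond orders are another. Here bond orders are Wiberg bond orders in the IAO basis, at B3LYP-D3(BJ)/def2-SVP. How far have the forming bonds come? The mean share of their change in bond order that the two forming bonds have made at the transition state of the vinyl member, 20%, is smaller than that at the transition state of the acetyl member, 26%, and the transition state is early in both members. How evenly do the two bonds change? The synchronicity at the transition state of the acetyl member, 0.75, and that at the transition state of the vinyl member, 0.74, are about the same. Where does each step end? The reaction energy in electronic energy between the separate, relaxed molecules of the two sides at ωB97M-V/def2-TZVP//B3LYP-D3(BJ)/def2-SVP in the gas phase for the vinyl member, -72.5 kcal/mol, is lower than that for the acetyl member, -59.3 kcal/mol.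

Does the C5-C2 distance at the transition state go along with the barrier here?

In this pair the lower barrier in electronic energy above the separated molecules at ωB97M-V/def2-TZVP//B3LYP-D3(BJ)/def2-SVP in the gas phase goes with the longer C5-C2 distance at the transition state.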